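The ethyl member is drawn as `F/[CH:4]=[CH:8]/[CH:7]=[CH2:9].CC/[CH:1]=[CH:2]/C=O>>CC[C@@H:1]1[C@@H:4](F)[CH:8]=[CH:7][CH2:9][C@H:2]1C=O`, and the 2-furyl member as `F/[CH:4]=[CH:8]/[CH:7]=[CH2:9].O=C/[CH:2]=[CH:1]/c1ccco1>>O=C[C@H:2]1[CH2:9][CH:7]=[CH:8][C@@H:4](F)[C@@H:1]1c1ccco1`. The two reactions drawn here belong to one class: read from left to right, each is a Diels-Alder reaction.

The single change between the two structures is the group on C1: the ethyl member carries an ethyl group there, and the 2-furyl member carries a 2-furyl group, a five-membered ring with one oxygen atom, joined to C1 through the ring carbon next to that oxygen. The diene is one molecule in both reactions: a chain of four carbons, C4, C8, C7 and C9, with double bonds C4-C8 and C7-C9, a fluorine on C4 and a methylene end at C9. The partner of the diene in each reaction is an aldehyde with the double bond C2-C1 and its formyl group on C2. No bond breaks in either reaction. C9-C2 forms and C4-C1 forms. C2-C1, C8-C4 and C9-C7 each drop to a single bond, and C7-C8 rises to a double bond. The varied group sits on a reacting atom: C1 gains a bond to C4. Each product is a ring of six carbons with its one ring double bond at C7-C8, the formyl group on C2, the fluorine on C4, and the ethyl or 2-furyl group on C1 between them.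

The two barriers have one kind of zero: the separated molecules; no lower barrier is named where the two lie within 1.0 kcal/mol; the geometries come from the gas phase for both media; the kind of energy and the level stay the same throughout: electronic energy, at B3LYP-D3(BJ)/def2-SVP. In the gas phase, the ethyl member has a barrier of 12.1 kcal/mol and the 2-furyl member one of 12.3 kcal/mol: the two lie 0.2 kcal/mol apart, too close to call. In a conductor-like polarizable continuum model of acetonitrile the barrier is 12.9 kcal/mol for the ethyl member and 14.2 kcal/mol for the 2-furyl member; the ethyl member's is the lower by 1.3 kcal/mol. Going from the gas phase to the conductor-like model of acetonitrile, the barrier of the ethyl member moves by +0.8 kcal/mol, that of the 2-furyl member by +1.9 kcal/mol; the gap between the two, counted as the 2-furyl member's barrier less the ethyl member's, changes from +0.2 kcal/mol to +1.3 kcal/mol, by 1.1 kcal/mol. Among 3,459 counted pairs that 3,704 reactions of the class form, barriers move by 0.8 kcal/mol in the median, gaps by 0.4 kcal/mol, each taken without its sign; in eight of ten pairs the gap moves by 1.0 kcal/mol at most; 2,014 of the pairs have a gap that is called in the gas phase: in the conductor-like model of acetonitrile the order is kept in 1,714 of these, turned round in 3 and too close to call in 297; this pair is one of those counted. Should a further pair of this class come up, the gap in the gas phase stands for the gap in the conductor-like model of acetonitrile, give or take 1.0 kcal/mol in eight cases of ten; the barriers themselves move at least twice as far: 0.8 kcal/mol in the median against 0.4 kcal/mol; none of these numbers says how accurate the continuum model is. This pair's own move of the gap, 1.1 kcal/mol, lies beyond the 1.0 kcal/mol of eight in ten; and an order that cannot be called in the gas phase is called in the conductor-like model of acetonitrile: the lower barrier is the ethyl member's.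

How often such an estimate holds was counted on some computed cases of the class; for further cases it may hold less often.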